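The exam question: for the reaction `CC(C)(C)[N:9]=[N+:5]=[N-:4].FC(F)C[C:2]#[CH:3]>>CC(C)(C)[n:9]1[n:5][n:4][cH:3][c:2]1CC(F)F`, where on its path does the transition state lie, how high is the barrier, and what is the reaction energy?

The answer starts from the structures as drawn. The azide is a chain of three nitrogens. N9 is the inner end of the chain: it carries the tert-butyl group, a carbon with three methyl groups on it. N5 is the middle nitrogen and bears the formal positive charge. N4 is the outer end, with the formal negative charge and no substituent. The alkyne has its triple bond at the end of its chain. C3 is the terminal carbon and carries a single hydrogen. C2 is the internal carbon and carries a methylene group, and that methylene group is joined to a carbon with two fluorines and one hydrogen. Neither fluorine sits on a reacting atom.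

The step drawn here, read from left to right, is a 1,3-dipolar cycloaddition of an azide to an alkyne.

The product as drawn shows what has to happen. Two bonds form: N9-C2 and N4-C3. The tert-butyl group therefore stands on N9, right beside C2 with its fluorinated side chain. C3 keeps its hydrogen and stands next to N4. The ring as drawn has five atoms: N9, N5, N4, C3 and C2. In the reactants, N9-N5 and N5-N4 are drawn as double bonds and C2-C3 as a triple bond; all three stand inside the ring of the product.

Two conventions apply from here on. Here the bond orders are of Wiberg's kind, in the IAO basis and the charges are IAO charges. Barriers are counted from the complex of the two partners; unless something else is named they are given in electronic energy, in the gas phase, at B3LYP-D3(BJ)/def2-SVP. The path runs in one stage.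

Watch the pairs N9 and C2, N4 and C3: once 25% of the stretch of the path in which the bonds change lies behind, the electronic energy at B3LYP-D3(BJ)/def2-SVP in the gas phase has come to 19.7 kcal/mol above the complex of the two partners; N9-C2 measures 2.31 Å (bond order 0.20), N4-C3 measures 2.16 Å (0.26).

Where does the transition state lie? The transition state is reached at 31% of the stretch of the path in which the bonds change. How far have the two forming bonds come there, by bond order? Early or late is judged here by the bond orders: on average the two forming bonds have come 23% of their way at the transition state (early under 40%, late over 60%), which makes it early; the place on the way, in per cent of the stretch, is a second measure.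

How high is the transition state? The climb to it comes out as a barrier in electronic energy above the complex of the two partners at B3LYP-D3(BJ)/def2-SVP in the gas phase that comes to 20.2 kcal/mol. A second calculation gives a barrier in electronic energy above the complex of the two partners at ωB97M-V/def2-TZVP//B3LYP-D3(BJ)/def2-SVP in the gas phase that comes to 24.8 kcal/mol.

Then look again at N9-C2 and N4-C3: once 98% of the stretch of the path in which the bonds change lies behind, the electronic energy at B3LYP-D3(BJ)/def2-SVP in the gas phase has come to 43.3 kcal/mol below the complex of the two partners; N9-C2 measures 1.50 Å (bond order 1.15), N4-C3 measures 1.38 Å (1.30).

The point at 98% of that stretch is not the path's end: its energy stands 22.5 kcal/mol above the minimum at the product end of the path. The step has a reaction energy of -65.8 kcal/mol in electronic energy between the minima at the two ends of the path at B3LYP-D3(BJ)/def2-SVP in the gas phase.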